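`C[Se@:1](=[O:5])[C:7](C)(c1ccc([N+](=O)[O-])cc1)[CH3:4]>>C[Se:1][OH:5].C[C:7](c1ccc([N+](=O)[O-])cc1)=[CH2:4]`

`CC(=O)[C:7](C)([CH3:4])[Se@:1](C)=[O:5]>>CC(=O)[C:7](C)=[CH2:4].C[Se:1][OH:5]`

One class holds both reactions shown: taken from left to right as drawn, either one is a selenoxide syn elimination.

One swap separates the two: the group on C7 is a 4-nitrophenyl ring in the 4-nitrophenyl member and an acetyl group in the acetyl member. Left-hand side, either member: one molecule, a selenoxide. Se1 carries a methyl group, is double-bonded to O5 and is bonded to C7. C7 carries the varied group, a methyl group and C4, a second methyl carbon, which holds H4. Right-hand side, either member: two molecules. One is an alkene with C4 as its methylene end, and C7 carries the varied group and the methyl group. The other is a small selenium molecule, identical for both members, where O5 is bonded to Se1 and to the former H4. What's new on the right: H4-O5 forms. What's gone: H4-C4 and C7-Se1 break. Also, C4-C7 rises to a double bond and Se1-O5 drops to a single bond. Where the swapped group sits: directly on C7, an atom whose bonds change, on both sides. On the left that carbon is bonded to Se1; on the right it is one end of the C4-C7 double bond. The 4-nitrophenyl group is attached through a ring carbon, the acetyl group through its carbonyl carbon.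

One definition serves both members: right-hand side less left-hand side, taken between the separate, relaxed molecules of the two sides; lower means further towards the negative; at 1.0 kcal/mol or less apart, two reaction energies are too close to call; reactants and products keep the structures optimised at B3LYP-D3(BJ)/def2-SVP, where their harmonic frequencies are computed as well; neither the level nor the medium changes: each number is a reaction energy at B3LYP-D3(BJ)/def2-SVP in the gas phase; the conditions behind a free energy are an ideal gas at 1 atm for each molecule, and 298.15 K; two product molecules have more free motion than the one reactant had, and only the free energy counts that gain of entropy.

For the reaction energy in electronic energy the calculation returns 2.4 kcal/mol for the 4-nitrophenyl member and 4.6 kcal/mol for the acetyl member; the 4-nitrophenyl member's reaction energy is the lower of the two, by 2.2 kcal/mol.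

In free energy, -12.4 kcal/mol is computed as the reaction energy of the 4-nitrophenyl member, -10.0 kcal/mol as that of the acetyl member; the difference comes to 2.4 kcal/mol, and the lower value belongs to the 4-nitrophenyl member.

The difference, the acetyl member's reaction energy less the 4-nitrophenyl member's, is itself a reaction energy: that of a formal exchange, the acetyl member's reaction run forwards and the 4-nitrophenyl member's run backwards.

From electronic energy to free energy, -14.8 kcal/mol is the shift of the 4-nitrophenyl member's reaction energy and -14.6 kcal/mol that of the acetyl member's; the difference reads +2.2 kcal/mol in electronic energy and +2.4 kcal/mol in free energy and so changes by 0.2 kcal/mol.

For this class the count runs over 67 pairs, which draw on 71 reactions: 0.7 kcal/mol is the median size of a difference's change, 15.4 kcal/mol that of a reaction energy's shift; in eight pairs out of ten the change is 1.5 kcal/mol or less; of 49 pairs with a lower member in electronic energy, that member is still the lower in free energy in 42, the other one in 1, and the call is too close in 6; this pair is one of the pairs counted for the class.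

For a pair of the class that was not counted, estimate the difference in free energy by the one in electronic energy; eight times out of ten the two lie within 1.5 kcal/mol; the lower member stays the lower in 42 of 49 pairs that can be ranked; a difference changes by 0.7 kcal/mol in the median, a reaction energy on its own shifts by 15.4 kcal/mol: at least twice as much; agreement between the two settings is counted; the accuracy of the harmonic treatment is a separate matter.

In this pair the difference changes by 0.2 kcal/mol, within the rule's 1.5 kcal/mol; and the 4-nitrophenyl member keeps the lower reaction energy from electronic energy to free energy.

How often such an estimate holds was counted on some computed cases of the class; for further cases it may hold less often.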